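What could be known before any calculation? The forecaster had the two drawn molecules, the list of bonds that change, and the method; it had no energy, no length and no bond order. The molecules come first: partner A is `[H]/N=[CH:8]\N`, which bears H8 and C8, and partner B is `[H]/[N:6]=[CH:3]/[CH:9]=[CH:1]\[NH2:4]`, which bears C1, C3, N4, N6 and C9. The whole step is `[H]/[N:6]=[CH:3]/[CH:9]=[CH:1]\[NH2:4].[H]/N=[CH:8]\N>>[H]/N=[C:8](\N)[CH:1](/[CH:9]=[CH:3]\[NH2:6])[NH2:4]`. Reading the drawing, C8-C1 forms, N6-H8 forms and C8-H8 breaks. Six named atoms, C8, H8, N6, C3, C9 and C1, make a ring at the transition state, and N4 hangs on C1 outside it.

From this the forecaster reasoned that a hydrogen would pass from carbon to nitrogen in the same motion that joins the two carbons. It thought that the bond from C8 to its hydrogen would be hard to break. It reasoned that the amino group on C1 and the two nitrogens on C8 would leave the partners without polar help, so the barrier should come out as that of a thermal hydrogen transfer through a ring. The forecaster judged that the ring itself would add no further cost. For the geometry it expected both bond changes to run evenly. The new carbon-carbon contact should then stand midway between a mere touch and a bond, and the hydrogen should be closer to nitrogen than to carbon yet still in transit. The saddle point would accordingly be central on the path.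

What has to be known first is how close the two carbons are at the saddle point. The optimised structure has C8-C1 at 2.53 Å at the transition state, and the same bond ends as C8-C1 at 1.54 Å at the product end of the path. On this distance, the blind forecast of 2.15 Å for C8-C1 at the transition state was 0.38 Å too short.

Where is the hydrogen? The saddle point shows N6-H8 at 1.11 Å and C8-H8 at 1.70 Å. For the bond to nitrogen the end of the journey is N6-H8 at 1.03 Å at the product end of the path. The blind forecast of 1.35 Å for N6-H8 at the transition state was 0.24 Å too long.

Lengths alone do not say how far a bond has changed, and a second measure is needed. A word on that measure: the bond orders are of Wiberg's kind, in the IAO basis and the charges are IAO charges, at B3LYP-D3(BJ)/def2-SVP. By it, C8-C1 stands at 22% of its change in bond order at the transition state, while N6-H8 stands at 81% of its change in bond order. For the breaking bond, C8-H8 stands at 75% of its change in bond order. The bond changes thus run less evenly than the forecaster expected, with the hydrogen transfer well ahead of the new carbon-carbon bond. How does the sequence look along the path? Along the path N6-H8 and C8-H8 change together, and along the path N6-H8 changes before C8-C1. The calculation also reports a synchronicity of 0.69 at the transition state. What do the three bonds amount to as a group? The three forming and breaking bonds have made 59% of their change in bond order on average at the transition state. As to the place of the saddle point on the path, the blind forecast that the transition state would be central holds: the saddle point is central.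

Does charge move between the molecules? Computed at the saddle point, partner A has taken up 0.11 e of charge at the transition state.

Now the cost, and before it the convention: the level is ωB97M-V/def2-TZVP//B3LYP-D3(BJ)/def2-SVP in the gas phase and the energies are given in electronic energy, unless something else is named; a barrier is counted from the complex of the two partners. What does each molecule pay to reach its shape at the saddle point? The 61.3 kcal/mol of electronic energy to distort partner A, the 30.7 kcal/mol of electronic energy to distort partner B and the electronic interaction energy of -57.6 kcal/mol between them add up to the barrier of 34.4 kcal/mol in electronic energy above the separated molecules at B3LYP-D3(BJ)/def2-SVP in the gas phase. Is there a return at the end of the path? The two minima are linked by a reaction energy in electronic energy between the minima at the two ends of the path at ωB97M-V/def2-TZVP//B3LYP-D3(BJ)/def2-SVP in the gas phase that comes to -7.4 kcal/mol. How high, finally, is the climb from the complex? The calculation finds a barrier in electronic energy above the complex of the two partners at ωB97M-V/def2-TZVP//B3LYP-D3(BJ)/def2-SVP in the gas phase that comes to 49.8 kcal/mol. Set against that number, the blind forecast of 36.0 kcal/mol for the barrier in electronic energy above the complex of the two partners at ωB97M-V/def2-TZVP//B3LYP-D3(BJ)/def2-SVP in the gas phase was 13.8 kcal/mol too low.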